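Two bonds have to be made in `C[C:2]#[N+:3][O-:8].CCN(C)[C:4]#[N:1]>>CCN(C)[c:4]1[o:8][n:3][c:2](C)[n:1]1`: C2-N1 and O8-C4. No link between two atoms has to be cut.

As drawn, from left to right, this step is a 1,3-dipolar cycloaddition of a nitrile oxide to a cyano group.

What are the two molecules on the left? The first, `C[C:2]#[N+:3][O-:8]`, is acetonitrile oxide, a chain of C2, N3 and O8 with a triple bond C2-N3, a positive formal charge on N3 and a negative formal charge on O8. The second, `CCN(C)[C:4]#[N:1]`, is a cyanamide, and its cyano group holds the triple bond N1-C4.

What stands on the right? A single molecule, `CCN(C)[c:4]1[n:1][c:2](C)[n:3][o:8]1`, an oxadiazole with a ring of five atoms and no formal charges. Each new bond joins one end of the nitrile oxide chain to one end of the cyano group: C2-N1 joins carbon to nitrogen, and O8-C4 joins oxygen to carbon.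

What becomes of the two triple bonds? Both are gone on the right: the ring as drawn holds no triple bond.

What sits at the reacting atoms? A methyl group sits on C2. The amino nitrogen on C4 bears an ethyl group and a methyl group. O8 and N1 bear no substituent.

Both reaction energies are differences between the separate, relaxed molecules of the two sides, product side less reactant side; a single level serves throughout, B3LYP-D3(BJ)/def2-SVP in the gas phase, for geometries and harmonic frequencies too; the class is one in which two molecules become one; 298.15 K, every species an ideal gas at 1 atm. The correction of this step is +17.2 kcal/mol: its reaction energy is -64.8 kcal/mol in electronic energy and -47.6 kcal/mol in free energy. By itself the entropy term is +14.3 kcal/mol: of two molecules' translation and rotation only one molecule's is left in the product; the rest of the correction, +2.9 kcal/mol, is zero-point energy and thermal enthalpy. Over all 22,021 computed steps in which two molecules become one, whatever their class, none larger than 28 non-hydrogen atoms, around a median of +18.1 kcal/mol, four in five of the corrections lie from +16.1 kcal/mol to +19.7 kcal/mol; without a class to go by, the estimate is the electronic reaction energy plus 18.1 kcal/mol, give or take 2.0 kcal/mol. That margin comes from the classes counted, most of them cycloadditions, and does not hold for every class: many steps that join two molecules add only about 15 kcal/mol. Among 66 counted steps of this class the median correction is +17.4 kcal/mol; +16.2 kcal/mol to +18.4 kcal/mol holds four in five; this step lies inside that range. The class's rule gives a further step's reaction energy in free energy as its electronic reaction energy plus 17.4 kcal/mol, give or take 1.2 kcal/mol, that range's farthest reach from its median; neither margin says how accurate a reaction energy is at this level: each measures the spread of the correction. For this step the coarser estimate is -46.7 kcal/mol, the computed value -47.6 kcal/mol: 0.9 kcal/mol away, inside the coarser rule's margin of 2.0 kcal/mol. By the class's rule the estimate is -64.8 kcal/mol plus 17.4 kcal/mol, or -47.4 kcal/mol: a gap of 0.2 kcal/mol to the computed -47.6 kcal/mol, inside that rule's margin of 1.2 kcal/mol; here the class's rule comes nearer.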